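In `C[C:8](/[CH:3]=[N:7]/c1cccc(C#N)c1)=[N+:5]=[N-:4]>>C[c:8]1[cH:3][n:7](-c2cccc(C#N)c2)[n:4][n:5]1`, a methyl group sits on C8, and a phenyl ring sits on N7, with a cyano group at the meta position of that ring; C3, which stands between C8 and N7, carries one hydrogen. The step drawn here, read from left to right, is a ring closure of an alpha-diazoimine to a 1,2,3-triazole. On the left, C8 is the carbon of a diazo group: it is doubly bonded to N5, which bears a formal positive charge and is doubly bonded in turn to the terminal N4, which bears a formal negative charge. N4 carries no substituent, and its one bond runs to N5. C8 is singly bonded to C3, and C3 is doubly bonded to N7. The molecule thus holds an open chain of five atoms, N7, C3, C8, N5, N4, whose two ends share no bond. On the right stands a neutral triazole, a five-membered ring of two carbons and three nitrogens. As drawn, one bond forms, N7-N4, and none breaks. The new bond joins the nitrogen that bears the phenyl ring to the unsubstituted end of the diazo group. With the ring written in localised double bonds, N7-C3 and C8-N5 drop to single bonds, and C3-C8 rises to a double bond.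

The energies are electronic, in the gas phase; each reaction energy is taken between the minima at the two ends of the path; the two levels differ in how the energy is computed, not in the structures: the geometries are those of B3LYP-D3(BJ)/def2-SVP. This step's reaction energy reads -19.3 kcal/mol at B3LYP-D3(BJ)/def2-SVP and -24.1 kcal/mol at ωB97M-V/def2-TZVP: the reaction energy shifts by -4.8 kcal/mol. Over 38 counted steps of this class, the median shift is -5.1 kcal/mol, with eight of ten between -5.4 kcal/mol and -4.7 kcal/mol; among those counted, this step lies inside that span. As to a further step of the class, take 5.1 kcal/mol off the value at B3LYP-D3(BJ)/def2-SVP, and the result estimates that step's reaction energy at ωB97M-V/def2-TZVP, with a margin of 0.4 kcal/mol, as far as that span reaches from the median; it is the shift's spread that the margin measures: how near either level comes to the true value is another matter. For this step the rule yields -19.3 kcal/mol less 5.1 kcal/mol, that is -24.4 kcal/mol, against -24.1 kcal/mol at ωB97M-V/def2-TZVP, a gap of 0.3 kcal/mol, inside the margin.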